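Reactant end of the path, where no bond has started to change yet: `C/[CH:9]=[CH:2]/Cl.C[C:6](=[O:7])[O:10][OH:3]>>C[C@H:9]1[C@H:2](Cl)[O:3]1.C[C:6]([OH:7])=[O:10]`. As drawn, from left to right, this step is an epoxidation of an alkene by a peracid (the Prilezhaev reaction).

Note to self: read the two partners one at a time. The alkene `C/[CH:9]=[CH:2]/Cl` has three carbons and one chlorine. C9 carries a methyl group and one hydrogen, and C2 carries the chlorine and one hydrogen. As drawn, the methyl group and the chlorine stand trans across the double bond. The two alkene carbons therefore bear different groups: carbon on one, halogen on the other.

The peracid `C[C:6](=[O:7])[O:10][OH:3]` is peracetic acid. Walk along it from the methyl group: that group sits on C6, C6 has a double bond to O7 and a single bond to O10, O10 is bonded to O3, and O3 carries H3. O3 is the outer oxygen of the peroxide link, and it is the atom that crosses over to the alkene.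

Now the bookkeeping. C9-O3 forms and C2-O3 forms, so O3 ends up bonded to both alkene carbons, and C9-C2 drops to a single bond. On the peracid side, O3-O10 breaks and O3-H3 breaks, while H3-O7 forms. C6-O7 drops to a single bond and O10-C6 rises to a double bond. Easy to mix up: in the peracid O7 is the carbonyl oxygen, and in the acid O7 is the hydroxyl oxygen and O10 the carbonyl oxygen. Count for the whole step: three bonds form, two break, three change order.

The products, read the same way. The epoxide `C[C@@H:9]1[O:3][C@H:2]1Cl` is a three-membered ring of one oxygen and two carbons. The methyl group stays on C9, the chlorine stays on C2, each ring carbon keeps its hydrogen, and both are drawn as stereocentres. The other product, `C[C:6](=[O:10])[OH:7]`, is acetic acid, with the former H3 now on O7 and the methyl group still on C6.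

So five bonds to watch along the path: C9-O3, C2-O3, H3-O7, O3-H3 and O3-O10.

A bond's progress is the share made of its change in Wiberg bond order from end to end of the path; the energies, electronic, in the gas phase, at B3LYP-D3(BJ)/def2-SVP, count from the complex of the two partners. The step has a barrier of 19.9 kcal/mol and a reaction energy of -57.8 kcal/mol. At the saddle point C9-O3 measures 1.92 Å (bond order 0.38), C2-O3 measures 2.18 Å (bond order 0.26), H3-O7 measures 1.60 Å (bond order 0.17), O3-H3 measures 1.02 Å (bond order 0.69) and O3-O10 measures 1.86 Å (bond order 0.49). There the several forming and breaking bonds have come 30% of their way on the mean; in its class, 120 steps computed alike, the median is 28% and eight of ten lie between 23% and 32%: this step lies inside that span. Up to a reaction energy of -52.6 kcal/mol, their median, these steps make up the more downhill half, with saddle points at a median of 27%; the other half at 29%: in this class the bonds have come less far at the saddle points of the more downhill steps; this step is of the more downhill half. Three classes computed alike, in the order of their median reaction energies, each with that median and with the median of how far the bonds have come at its saddle points: this step's class, 120 steps: -52.6 kcal/mol, 28%; a [2+2] cycloaddition of a ketene with an alkene to a cyclobutanone, 53 steps: -28.4 kcal/mol, 41%; a [2+2] cycloreversion of a beta-lactam to an alkene and an isocyanate, 34 steps: +13.8 kcal/mol, 66%.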